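`C/[N+:9]([CH2-:3])=[CH:5]/[C:6](C)=O.C[Se][CH:1]=[CH2:4]>>C[Se][C@@H:1]1[C@@H:5]([C:6](C)=O)[N:9](C)[CH2:3][CH2:4]1`

`C/[N+:9]([CH2-:3])=[CH:5]/C.C[Se][CH:1]=[CH2:4]>>C[Se][C@@H:1]1[C@@H:5](C)[N:9](C)[CH2:3][CH2:4]1`

One class holds both reactions shown: taken from left to right as drawn, either one is a 1,3-dipolar cycloaddition of an azomethine ylide to an alkene.

The acetyl member and the methyl member differ at one position: the acetyl member carries an acetyl group on C5, the methyl member a methyl group. On the left-hand side of each reaction stand two molecules. One is the azomethine ylide, in which N9, with a formal positive charge and a methyl group of its own, is doubly bonded to C5 and singly bonded to C3, a methylene end with a formal negative charge. The other, identical in the two members, is an alkene with a double bond between C1 and C4 and a methylseleno group on C1. On the right-hand side stands one molecule with no formal charges, containing a saturated five-membered ring of N9, C3, C4, C1 and C5. Two new bonds are present there: C5-C1 and C3-C4 form. C1-C4 drops to a single bond, the carbon-nitrogen double bond of the ylide is drawn single on the right, and no bond is gone altogether. The group that varies stands on C5 on both sides, directly on an atom whose bonds change: on the left on the doubly bonded carbon of the ylide, on the right on the ring carbon between N9 and C1.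

Reaction energies are ranked with their signs, the more negative being the lower, and not ranked at 1.0 kcal/mol or less apart; the same structures, those optimised at B3LYP-D3(BJ)/def2-SVP, are used at both levels; either member's reaction energy is a difference between the separate, relaxed molecules of the two sides: right-hand side less left-hand side; neither the kind of energy nor the medium changes: each number is an electronic reaction energy in the gas phase.

The acetyl member's reaction energy at B3LYP-D3(BJ)/def2-SVP amounts to -49.3 kcal/mol, the methyl member's to -66.7 kcal/mol; the two differ by 17.4 kcal/mol, with the methyl member the lower.

At B3LYP-D3(BJ)/def2-TZVP, -42.9 kcal/mol is computed as the reaction energy of the acetyl member, -59.9 kcal/mol as that of the methyl member; the methyl member's reaction energy is the lower of the two, by 17.0 kcal/mol.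

On paper, the methyl member's reaction forwards and the acetyl member's backwards add up to an exchange, whose energy is the methyl member's reaction energy less the acetyl member's.

Putting B3LYP-D3(BJ)/def2-TZVP in place of B3LYP-D3(BJ)/def2-SVP shifts the acetyl member's reaction energy by +6.4 kcal/mol and the methyl member's by +6.8 kcal/mol; with its sign, the difference is -17.4 kcal/mol before and -17.0 kcal/mol after the change, 0.4 kcal/mol apart.

In this class, where 603 pairs of 487 reactions are counted, a pair's difference changes by a median of 0.5 kcal/mol, against 6.9 kcal/mol for a reaction energy alone, both as sizes; in eight pairs out of ten the change is 1.1 kcal/mol or less; a lower member can be named at B3LYP-D3(BJ)/def2-SVP in 488 pairs: at B3LYP-D3(BJ)/def2-TZVP the same member is lower in 441, the other in none, and the call is too close in 47; the pairs counted for the class include this pair.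

If a pair is a new one of this class, the difference at B3LYP-D3(BJ)/def2-TZVP can be put equal to the one at B3LYP-D3(BJ)/def2-SVP, a rule that is off by 1.1 kcal/mol or less eight times out of ten; the lower member stays the lower in 441 of 488 pairs that can be ranked; a difference changes by 0.5 kcal/mol in the median, a reaction energy on its own shifts by 6.9 kcal/mol: at least twice as much; the accuracy of either level is not what these counts test.

This pair: a change of 0.4 kcal/mol in the difference, within the 1.1 kcal/mol that covers eight pairs in ten; at B3LYP-D3(BJ)/def2-SVP as at B3LYP-D3(BJ)/def2-TZVP, the lower reaction energy belongs to the methyl member.

How often such an estimate holds was counted on some computed cases of the class; for further cases it may hold less often.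

With the geometries unchanged, a better level, ωB97M-V/def2-TZVP, gives reaction energies of -55.3 kcal/mol for the acetyl member and -71.7 kcal/mol for the methyl member.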